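The bonds to be made in `F[C:1](=[CH2:5])[CH:7]=[O:4].CCO[CH:9]=[CH2:8]>>CCO[C@@H:9]1[CH2:5][C:1](F)=[CH:7][O:4][CH2:8]1` are C5-C9 and O4-C8.

As drawn, from left to right, this step is a hetero-Diels-Alder reaction of a heterodiene with an alkene.

What does each molecule bring to the step? The heterodiene `F[C:1](=[CH2:5])[CH:7]=[O:4]` offers a chain of four heavy atoms: O4, C7, C1 and C5. O4 is double-bonded to C7, which bears one hydrogen. C7 is single-bonded to C1, which bears the fluorine and is double-bonded to the methylene carbon C5. The alkene `CCO[CH:9]=[CH2:8]` has a methylene end, C8, double-bonded to C9, which bears one hydrogen and, through its oxygen, the ethoxy group.

What has to happen to the bonds already drawn? C5-C1 drops to a single bond, C7-O4 drops to a single bond, and C9-C8 drops to a single bond. C1-C7 rises to a double bond.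

What is new in the product? In `CCO[C@@H:9]1[CH2:5][C:1](F)=[CH:7][O:4][CH2:8]1` the two new bonds close a ring of six atoms, one of them O4. C5 is now a ring methylene bonded to C9, and C8 is a ring methylene bonded to O4. C9 is a new stereocentre bearing the ethoxy group. C1, with its fluorine, and C7 share the one double bond of the ring.

The two barriers are taken from the separated molecules; one level serves throughout, B3LYP-D3(BJ)/def2-SVP, for geometries and harmonic frequencies too; free energies are for ideal gases at 1 atm each, 298.15 K; in this class two molecules meet at the saddle point. The transition state computed for this step is the exo one; the endo one lies lower in energy. To reach a free energy of activation the electronic barrier is corrected for zero-point energy, for thermal enthalpy and, through minus the temperature times its change, for entropy. In free energy the barrier of this step reads 42.4 kcal/mol, in electronic energy 26.8 kcal/mol: they differ by the correction, +15.6 kcal/mol. The entropy term alone comes to +14.6 kcal/mol: at the saddle point two molecules move as one unit, and free motion has turned into vibration. +14.6 kcal/mol is the median correction over 153 of the class's steps, and +13.8 kcal/mol to +15.5 kcal/mol holds four in five of them; the step told here lies over that range. On a further step of the class add 14.6 kcal/mol to the electronic barrier and keep a margin of 0.9 kcal/mol: that held in at least four of five counted steps. On this step the rule predicts 41.4 kcal/mol, the calculation finds 42.4 kcal/mol, 1.0 kcal/mol away, outside the margin. With the geometries unchanged, a better level, ωB97M-V/def2-TZVP, gives this step an electronic barrier of 34.8 kcal/mol.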